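Start with the drawing, here for the trifluoromethyl member: `COC(=O)[C:4](C)=[N+:3]=[N-:6].C[C:2]#[C:8]C(F)(F)F>>COC(=O)[C@@:4]1(C)[N:3]=[N:6][C:8](C(F)(F)F)=[C:2]1C`. The diazo compound `COC(=O)[C:4](C)=[N+:3]=[N-:6]` carries an ester group and a methyl group on C4, and its other end is the terminal nitrogen N6. The alkyne `C[C:2]#[C:8]C(F)(F)F` has a methyl group on C2 and a trifluoromethyl group on C8. The other member is drawn as `COC(=O)[C:4](C)=[N+:3]=[N-:6].C[C:2]#[C:8]CO>>COC(=O)[C@:4]1(C)[N:3]=[N:6][C:8](CO)=[C:2]1C`: its alkyne, `C[C:2]#[C:8]CO`, has the same methyl group on C2 and a hydroxymethyl group on C8. Two bonds form, C4-C2 and N6-C8, and they close a ring of five atoms. C4-N3 drops to a single bond, and the triple bond C2-C8 ends up as a double bond in that ring. The one change sits directly on C8, an atom that gains a bond. C2 and the diazo compound are the same in both members.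

The forecaster reasoned that C4 would attack as the nucleophilic end of the diazo compound. It reasoned that the alkyne would need to be electron-poor at its carbons. The forecaster expected the trifluoromethyl group to drain the triple bond and make both alkyne carbons better acceptors. The forecaster judged the hydroxymethyl group to be close to neutral, and it expected that alkyne to be a less receptive partner. The forecaster expected the trifluoromethyl member to have the lower barrier, and it guessed a size for the gap.

Now the barriers. Unless the sentence names something else, read every energy as electronic energy at ωB97M-V/def2-TZVP on geometries from B3LYP-D3(BJ)/def2-SVP in the gas phase and every barrier as measured from the separated molecules. The blind forecast that the trifluoromethyl member would have the lower barrier holds: the barrier in electronic energy above the separated molecules at ωB97M-V/def2-TZVP//B3LYP-D3(BJ)/def2-SVP in the gas phase for the trifluoromethyl member, 15.3 kcal/mol, is lower than that for the hydroxymethyl member, 17.9 kcal/mol. In the calculation, the barrier in electronic energy above the separated molecules at ωB97M-V/def2-TZVP//B3LYP-D3(BJ)/def2-SVP in the gas phase of the hydroxymethyl member lies 2.6 kcal/mol above that of the trifluoromethyl member. As for the size of the gap, the blind forecast of 3.5 kcal/mol for the gap by which the trifluoromethyl member would lie below the other, both barriers taken in electronic energy above the separated molecules at ωB97M-V/def2-TZVP//B3LYP-D3(BJ)/def2-SVP in the gas phase, came out 0.9 kcal/mol too large, which counts as a hit.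

Next, the two transition states. The varied group stands on C8, the carbon that bonds to N6. The length of N6-C8 is the thing to ask about, then C4-C2, then how evenly the two new bonds come on. One note on the bond changes: bond orders are Wiberg bond orders in the IAO basis, at B3LYP-D3(BJ)/def2-SVP. The two members are about the same in the C4-C2 distance, the N6-C8 distance, the mean share of their change in bond order that the two forming bonds have made and the synchronicity, all at the transition state. On the position along the path, the transition state is early in both members.

Both products keep the five-membered ring, `COC(=O)[C@@]1(C)N=NC(C(F)(F)F)=C1C` and `COC(=O)[C@]1(C)N=NC(CO)=C1C`. From the starting molecules to these products, the reaction energy in electronic energy between the separate, relaxed molecules of the two sides at ωB97M-V/def2-TZVP//B3LYP-D3(BJ)/def2-SVP in the gas phase for the trifluoromethyl member, -50.8 kcal/mol, and that for the hydroxymethyl member, -50.8 kcal/mol, are about the same. Last comes the pair of barriers from the geometry calculation itself: the barrier in electronic energy above the separated molecules at B3LYP-D3(BJ)/def2-SVP in the gas phase for the hydroxymethyl member, 13.2 kcal/mol, is higher than that for the trifluoromethyl member, 11.8 kcal/mol.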